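Start with what sits on the reacting atoms. The diene `C[c:4]1o[c:8](C)[cH:3][cH:6]1` is a five-membered ring with one oxygen, and both carbons next to that oxygen, C4 and C8, carry a methyl group. The other two ring carbons, C6 and C3, carry only hydrogen. The partner `O=[N+]([O-])[CH:9]=[CH2:7]` is an alkene with a nitro group on C9 and a plain methylene end at C7. In the cycloaddition C4-C7 forms and C8-C9 forms, which gives a bicyclic product with an oxygen bridge. C4-C6 and C3-C8 each drop to a single bond, C7-C9 drops to a single bond, and C6-C3 rises to a double bond. The reacting atoms form a ring of six atoms at the transition state.

The fork is one of shape, for the bonds are identical on the two paths. The endo path gives `C[C@]12C=C[C@](C)(O1)[C@@H]([N+](=O)[O-])C2` and the exo path gives `C[C@@]12C=C[C@@](C)(O1)[C@@H]([N+](=O)[O-])C2`; the two products differ in the relative configuration at the carbon that bears the nitro group.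

A forecaster who saw only the structures reasoned that the nitro group would find repulsion in the endo arrangement, since its oxygens would face the pi system and, it mistakenly supposed, the ring oxygen of the diene, which the nitro group in fact faces in the exo arrangement. It thought that the methyl group on C8 would press on the nitro group in the endo shape, and, mistakenly, that the exo shape would keep the two apart; in fact that methyl sits beside the nitro group in both shapes. The forecaster judged that the exo product would be the more relaxed bicycle, and that the transition state would feel this. The forecaster expected that the exo path would have the lower barrier, by a small but real margin.

A word on conventions comes before any energy: barriers are counted from the separated molecules; unless something else is named they are given in electronic energy, in the gas phase, at ωB97M-V/def2-TZVP//B3LYP-D3(BJ)/def2-SVP. On the order of the two barriers, the blind forecast that the exo path would have the lower barrier does not hold: the barrier in electronic energy above the separated molecules at ωB97M-V/def2-TZVP//B3LYP-D3(BJ)/def2-SVP in the gas phase on the exo path, 14.2 kcal/mol, is higher than that on the endo path, 12.3 kcal/mol. As for the size of the gap, the blind forecast of 2.0 kcal/mol for the gap by which the exo path would lie below the other, both barriers taken in electronic energy above the separated molecules at ωB97M-V/def2-TZVP//B3LYP-D3(BJ)/def2-SVP in the gas phase, came out 3.9 kcal/mol too large.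

Put side by side, the barrier in electronic energy above the separated molecules at ωB97M-V/def2-TZVP//B3LYP-D3(BJ)/def2-SVP in the gas phase of the exo path lies 1.9 kcal/mol above that of the endo path. By this measure the endo path is favoured over the exo path, of the paths computed. The geometries were optimised with another method, and there the barrier in electronic energy above the separated molecules at B3LYP-D3(BJ)/def2-SVP in the gas phase on the endo path, 7.7 kcal/mol, is lower than that on the exo path, 8.9 kcal/mol.

What do the products say? In the calculation the reaction energy in electronic energy between the separate, relaxed molecules of the two sides at ωB97M-V/def2-TZVP//B3LYP-D3(BJ)/def2-SVP in the gas phase on the endo path, -18.5 kcal/mol, and that on the exo path, -18.0 kcal/mol, are about the same.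

That leaves the transition states themselves. For reading them, by bond order is meant the Wiberg bond order in the IAO basis, by charge the IAO charge, at B3LYP-D3(BJ)/def2-SVP. In overall position, the transition state is central in both paths. The two new bonds can be taken one path at a time. In the calculated structures at the endo transition state, C8-C9 is less advanced than C4-C7, and at the exo transition state, C4-C7 is further along than C8-C9. A number of features are shared: the two paths are about the same in the share of its change in bond order that C8-C9 has made, the charge on C4, the charge on C8, the charge on C7 and the charge on C9, all at the transition state. The bond at the methylene end is where the two saddle points part: the share of its change in bond order that C4-C7 has made at the endo transition state, 57%, is smaller than that at the exo transition state, 63%.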